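The forecaster could see the drawn structures, the bonds that change, the level and the medium, and it could see no number of the calculation. The step as drawn is `n1c(-c2ccccc2)cc2nc([c:7]([CH:9]O)c(n21)-c1ccc(cc1)C)C.O=C(OC)[CH:5]=[CH2:2]>>c1c(ccc(C)c1)-c1[c:7](c(C)nc2cc(nn12)-c1ccccc1)[C@H:9](O)[CH2:2][CH:5]C(=O)OC`. In the substrate C9 carries the hydroxyl group and is joined to the ring atom C7. In the methyl acrylate C2 is the terminal methylene carbon and C5 bears the ester group. The new bond C9-C2 forms, and C2-C5 drops to a single bond. The step is an addition of a carbon radical to an alkene bearing an acceptor group.

The forecaster pictured a hydroxy-bearing radical centred on C9 and attached to an electron-poor fused ring. It reasoned that the lone pair of the hydroxyl oxygen would make C9 nucleophilic and well matched to the electron-poor alkene. It also reasoned that attack at C2 would place the new radical next to the ester group. These polar and regiochemical effects should lower the barrier. The forecaster expected the radical to be delocalised into the ring and fairly stabilised, and it expected part of that stabilisation to be lost on pyramidalisation at C9. The forecaster thought that the methyl group and the tolyl ring beside C7 would hinder the approach somewhat. In the forecaster's view, the soft motions between the two partners should stiffen at the transition state and add to the electronic barrier. For the geometry, the forecaster expected a moderately exothermic addition of a stabilised radical to have an early to middling transition state. It reasoned that the forming bond should be long, and that it should be slightly shorter than for a very reactive alkyl radical.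

For the energies, values are gas-phase free energy (Grimme's treatment of low modes, 1 atm and 298 K), measured from the complex of the two partners. Behind the energies and geometries stands OrbMol v2 (a neural network potential).

The addition of C9 to C2 has an 11.4 kcal/mol barrier. The blind forecast of 11.0 kcal/mol for the barrier was 0.4 kcal/mol too low. The step as drawn has a reaction energy that comes to -6.5 kcal/mol from one end of the path to the other. One conformer and arrangement of the partners was followed, and a lower one may exist.

Now the geometry of the three bonds. The carbon-carbon double bond of the acrylate appears with C2-C5 of length 1.33 Å at the reactant end of the path, C2-C5 at 1.37 Å at the saddle and C2-C5 at 1.48 Å at the path's end. The link between the ring and the radical carbon shows C7-C9 measuring 1.40 Å at the path's start, C7-C9 at 1.44 Å in the transition structure and C7-C9 at 1.51 Å at the path's product end. The new bond itself measures C9-C2 at 1.55 Å at the path's end and C9-C2 at 2.17 Å in the transition state. The forecast of 2.24 Å for C9-C2 came out 0.07 Å too long. The potential approximates ωB97M-V with def2-TZVPD.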